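Question: for the rearrangement `O=[C:8]=[N:5][C:6](O)(O)[CH3:1]>>O=[C:8]([N:5]=[C:6](O)O)[CH3:1]`, how high is the barrier, how long are the two changing carbon-carbon bonds at the saddle point, and what kind of transition state is it?

The forecaster thought at once of a methyl group shifting between two carbons with a single nitrogen between them. The forecaster pictured the methyl carbon bridging both carbons in the transition state, roughly equidistant from each. It reasoned that an alkyl group migrating in this manner would have poor orbital overlap at the bridging arrangement. The forecaster argued that a methyl group should bridge worse than a hydride would, since it thought a methyl carbon lacks a spherical orbital. The forecaster concluded that the barrier should be costly. On the geometry, the forecaster reasoned that the migrating carbon would have to be close to both carbons at the same moment, so it expected two partial bonds of similar length. It expected the forming bond to be a little longer than the breaking bond. The forecaster judged that the transition state would be central.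

Now the structures as drawn. The reactant is `O=[C:8]=[N:5][C:6](O)(O)[CH3:1]`, where the methyl carbon C1 is bonded to C6, which also bears two hydroxyl groups and the nitrogen N5 of the isocyanate group. The product is `O=[C:8]([N:5]=[C:6](O)O)[CH3:1]`, where C1 is bonded to the carbonyl carbon C8. Between the two pictures C6-C1 breaks and C1-C8 forms. The N5-C8 bond drops to a single bond, and the C6-N5 bond rises to a double bond. The four reacting atoms C1, C6, N5 and C8 form a ring of four atoms at the transition state.

The geometry of that ring comes next. The calculation gives C6-C1 at 2.13 Å and C1-C8 at 2.02 Å at the transition state. The forming bond is the shorter of the two, so the guess that it would be a little longer than the breaking bond does not hold. To describe the bonding, a convention is needed: the bond orders are of Wiberg's kind, in the IAO basis and the charges are IAO charges, at B3LYP-D3(BJ)/def2-SVP on the data set's geometries. With it, the calculation gives a C6-C1 bond order of 0.34 at the transition state and a C1-C8 bond order of 0.40. On each bond's share of its change: C6-C1 stands at 66% of its change in bond order, and C1-C8 stands at 40% of its change in bond order. For the pair, on average the two forming and breaking bonds stand at 53% of their change in bond order. The two bonds to nitrogen show an N5-C8 bond order of 1.48 and a C6-N5 bond order of 1.08. The charges in the ring place C1 with a charge of -0.61 e, beside C6 with a charge of 0.61 e and C8 with a charge of 0.49 e.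

The question of height needs a convention for the energies: the level is B3LYP-D3/TZVP in the gas phase and the energies are given in electronic energy, unless something else is named; a barrier is counted from the reactant as the data set optimised it on its own. The RGD1 data set reports no path followed from this saddle point at a DFT level; it assigned the saddle point to this reaction with a trained classifier; the energies, at B3LYP-D3/TZVP, are the set's own, and the bond orders and charges are ours, at B3LYP-D3(BJ)/def2-SVP on the set's geometries. The data set lists this step in the opposite direction: the side told here as the reactant is the one that it lists as the product, and the barrier told here is counted from the data set's own energies of the saddle point and of that side. For the methyl shift the calculation gives a barrier of 67.2 kcal/mol in electronic energy at B3LYP-D3/TZVP in the gas phase (above the reactant as the data set optimised it on its own). For the balance of the two sides it gives a reaction energy in electronic energy at B3LYP-D3/TZVP in the gas phase (between the molecules of the two sides, each as the data set optimised it on its own) that comes to -9.2 kcal/mol. The way back has, by the calculation, a reverse barrier of 76.4 kcal/mol in electronic energy at B3LYP-D3/TZVP in the gas phase (above the product as the data set optimised it on its own).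

The verdicts come item by item. On the barrier: the blind forecast of 48.0 kcal/mol for the barrier in electronic energy at B3LYP-D3/TZVP in the gas phase (above the reactant as the data set optimised it on its own) was 19.2 kcal/mol too low. On the breaking bond: the blind forecast of 2.00 Å for C6-C1 at the transition state was 0.13 Å too short, which counts as a hit. On the forming bond: the forecast of 2.05 Å for C1-C8 was 0.03 Å too long, which counts as a hit. On the character of the saddle point: the blind forecast that the transition state would be central holds: the saddle point is central.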